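I read the reactant `CC[C:3]1([NH:6]C)[CH2:5][C:8]1(O)O` before anything else. It holds a three-membered ring of C3, C5 and C8. C3 carries an ethyl group and the methylamino nitrogen N6. C5 is a plain methylene. C8 carries two hydroxyl groups. I set the product `CC[C:3](=[CH2:5])[C:8](O)(O)[NH:6]C` beside it. The ring is gone. N6 now sits on C8, next to the two hydroxyl groups, and C3 holds a terminal methylene.

I list the changes. C8-N6 forms. C8-C5 breaks. N6-C3 breaks. C3-C5 rises to a double bond. The bond between C3 and C8 is drawn single on both sides, so I leave it alone. The nitrogen changes its carbon for the neighbouring one, and the reacting atoms N6, C3, C5 and C8 form a ring of four atoms at the saddle point.

My questions now. How far apart are the atoms of each changing bond at the saddle point? Which of the three bonds has changed by the greatest share? Where does charge gather?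

Distances come next. The calculation gives C8-N6 at 2.25 Å and C8-C5 at 2.35 Å and N6-C3 at 1.76 Å at the transition state.

For shares I need a definition: by bond order is meant the Wiberg bond order in the IAO basis, by charge the IAO charge, at B3LYP-D3(BJ)/def2-SVP on the data set's geometries. The calculation finds that C8-C5 has made 84% of its change in bond order at the transition state, and that N6-C3 has made 45% of its change in bond order. The new bond is the third one to ask about: C8-N6 has made 18% of its change in bond order. The comparison I keep is that at the transition state, C8-N6 is less advanced than C8-C5. What of the nascent double bond? The calculation gives C3-C5 with a bond order of 1.30 at the transition state.

C8 has two changing bonds and C5 has one breaking bond to it. What charges do these two atoms carry? The calculation puts 0.53 e on C8 and -0.56 e on C5. The nitrogen holds -0.52 e on N6.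

Does the saddle point look like either side? In the calculation, on average the three forming and breaking bonds stand at 49% of their change in bond order, and the transition state is central.

Now I turn to heights, and I fix the convention: energies are given in electronic energy at B3LYP-D3/TZVP in the gas phase, unless something else is named, and a barrier is counted from the reactant as the data set optimised it on its own. The RGD1 data set gives the energies, at B3LYP-D3/TZVP; ours, on the set's geometries, are the bond orders and charges, at B3LYP-D3(BJ)/def2-SVP; the set assigned the saddle point to this reaction with a trained classifier, and it reports no path followed from it at a DFT level. How high is the climb? The calculation gives a barrier of 64.6 kcal/mol in electronic energy at B3LYP-D3/TZVP in the gas phase (above the reactant as the data set optimised it on its own). How do the two sides compare? The calculation gives a reaction energy of -13.8 kcal/mol in electronic energy at B3LYP-D3/TZVP in the gas phase (between the molecules of the two sides, each as the data set optimised it on its own). For the way back the calculation gives a reverse barrier of 78.4 kcal/mol in electronic energy at B3LYP-D3/TZVP in the gas phase (above the product as the data set optimised it on its own).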